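Start with what is drawn. One partner is `C[C:9]#[N+:2][O-:6]`: a methyl group sits on C9, C9 is triply bonded to N2, N2 carries a formal positive charge and O6 a formal negative one. The other partner is `CC(=O)/[CH:5]=[CH:4]/Cl`: a double bond between C4 and C5, with chlorine on C4 and an acetyl group on C5, the two substituents trans to each other. The product is `CC(=O)[C@H:5]1[O:6][N:2]=[C:9](C)[C@@H:4]1Cl`, a five-membered ring holding one oxygen and one nitrogen next to each other.

Going from one drawing to the other, two bonds form. C9-C4 forms, joining the methyl-bearing carbon to the chlorine-bearing carbon. O6-C5 forms, joining the oxygen to the carbon next to the acetyl group. Inside the partners, C9-N2 drops to a double bond and C4-C5 drops to a single bond. At the saddle point the reacting atoms make a ring of five atoms, and the acetyl carbonyl group is s-cis to the reacting C4-C5 double bond.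

The drawings leave several things open. How high is the climb? Where on the path does the top lie? Do the two new bonds close side by side, or one after the other? Is there any resting place between the partners and the ring?

Two conventions are needed for the walk from the reactant end to the product end. For the energies, the level is B3LYP-D3(BJ)/def2-SVP in the gas phase and the energies are given in electronic energy, unless something else is named; a barrier is counted from the complex of the two partners. For the bonding, the bond orders are of Wiberg's kind, in the IAO basis.

The things to watch at each stop are the two gaps, carbon to carbon and oxygen to carbon, and the energy that goes with them. The calculation finds that 25% into the stretch of the path in which the bonds change, the electronic energy at B3LYP-D3(BJ)/def2-SVP in the gas phase stands at 13.7 kcal/mol above the complex of the two partners; C9-C4 is 2.20 Å long (bond order 0.25), O6-C5 is 2.38 Å long (0.16).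

Where is the top from here? In the computed path, the transition state lies at 32% of the stretch of the path in which the bonds change. The climb comes out as a 14.2 kcal/mol barrier in electronic energy above the complex of the two partners at B3LYP-D3(BJ)/def2-SVP in the gas phase. On the same geometries, a second method gives a 17.0 kcal/mol barrier in electronic energy above the complex of the two partners at ωB97M-V/def2-TZVP//B3LYP-D3(BJ)/def2-SVP in the gas phase.

Beyond the top, look again at the same two gaps and at the two bond orders set beside each other. At the next stop, 50% into the stretch of the path in which the bonds change, the electronic energy at B3LYP-D3(BJ)/def2-SVP in the gas phase stands at 8.1 kcal/mol above the complex of the two partners; C9-C4 is 1.85 Å long (bond order 0.66), O6-C5 is 2.19 Å long (0.40).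

Is there a stop on the way, a species with only one of the new bonds in place? On that question, the path runs in one stage.

That leaves the sequence of the two ring-closing bonds, and here along the path C9-C4 changes before O6-C5.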